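`CN(C)C(=O)[C:5]1=[CH:3][C@@H:6](C)[O:4][C:1](=O)[CH2:9]1`

Two bonds have to break here, C9-C1 and C6-O4, and the whole change is written in this line: `CN(C)C(=O)[C:5]1=[CH:3][C@@H:6](C)[O:4][C:1](=O)[CH2:9]1>>CN(C)C(=O)[C:5](/[CH:3]=[CH:6]/C)=[CH2:9].O=[C:1]=[O:4]`. As drawn, from left to right, this step is a retro-hetero-Diels-Alder loss of carbon dioxide from a 3,6-dihydro-2-pyranone to a diene.

I read the reactant ring atom by atom. C5, C3, C6, O4, C1 and C9 close a ring of six atoms. C5 carries the dimethylamide group. C6 carries the methyl group and one hydrogen. C1 carries the carbonyl oxygen. C9 is a methylene group between C1 and C5.

Now the bookkeeping for the other ring bonds. C9-C5 rises to a double bond. C3-C6 rises to a double bond. O4-C1 rises to a double bond. C5-C3 drops to a single bond. I see no two separate atoms that must join, so every change lies in the ring bonds. C1, O4 and the carbonyl oxygen leave as `O=C=O`. C9, C5, C3 and C6 stay in a row and make up `[CH2:9]=[C:5](/[CH:3]=[CH:6]/C)C(=O)N(C)C`, with the dimethylamide group still on C5 and the methyl group still on C6. I commit to this reading before I touch any energy.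

So I know what must happen. I do not yet know how. Three questions stay open, and I write them down. How high is the top of the path? Where along the path does the transition state lie? Do C9-C1 and C6-O4 change together, or one after the other?

Before any number, I fix my terms. Unless something else is named, an energy here is an electronic energy at B3LYP-D3(BJ)/def2-SVP in the gas phase, and a barrier is counted from the minimum at the reactant end of the path. By bond order is meant the Wiberg bond order in the IAO basis, by charge the IAO charge.

I start on the reactant side, and I watch the two ring bonds that must break. 3% into the stretch of the path in which the bonds change, the electronic energy at B3LYP-D3(BJ)/def2-SVP in the gas phase stands at 13.2 kcal/mol above the minimum at the reactant end of the path; C9-C1 is 1.52 Å long (bond order 0.94), C6-O4 is 1.63 Å long (0.81).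

Next I turn to the top of the path. Where does it lie? The transition state comes at 53% of the stretch of the path in which the bonds change. Judged by how far the bond changes have come, the transition state is central.

Now the height of that top. The climb comes out as a barrier of 33.1 kcal/mol in electronic energy above the minimum at the reactant end of the path at B3LYP-D3(BJ)/def2-SVP in the gas phase. The calculation also gives a barrier of 39.7 kcal/mol in electronic energy above the minimum at the reactant end of the path at ωB97M-V/def2-TZVP//B3LYP-D3(BJ)/def2-SVP in the gas phase.

One question is left: the order of the two breaking bonds. I take them side by side. Along the path C6-O4 changes before C9-C1. I want the place on the path for each of them. C6-O4 reaches half of its change at 37% of the stretch of the path in which the bonds change. C9-C1 reaches half of its change at 65% of that stretch. And at the saddle point itself? C6-O4 is further along than C9-C1 at the transition state.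

I have passed the top, so I look at the same two ring bonds once more, on the product side of the saddle point. 76% into the stretch of the path in which the bonds change, the electronic energy at B3LYP-D3(BJ)/def2-SVP in the gas phase stands at 27.8 kcal/mol above the minimum at the reactant end of the path; C9-C1 is 2.03 Å long (bond order 0.31), C6-O4 is 2.42 Å long (0.07). At 76% of that stretch the path is not yet at its end: the energy there lies 26.9 kcal/mol above the minimum at the product end of the path. Last comes a reaction energy in electronic energy between the minima at the two ends of the path at B3LYP-D3(BJ)/def2-SVP in the gas phase that comes to 0.9 kcal/mol.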